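At the reactant end of the path, two separate molecules are present, each with its bonds as drawn. The reaction as drawn is `CC(=O)Oc1cc[n:4]cc1.C[C:8]1(C(F)(F)F)[O:9][O:6]1>>CC(=O)Oc1cc[n+:4]([O-:9])cc1.C[C:8](C(F)(F)F)=[O:6]`.

As drawn, from left to right, this step is an oxidation of a pyridine at nitrogen to its N-oxide by a dioxirane.

One partner is a six-membered ring with a single nitrogen, N4, which carries no formal charge. On the ring carbon opposite N4 sits an acetate ester group, bonded through its oxygen. The other partner holds a three-membered ring of C8, O9 and O6, and C8 also bears a methyl group and a trifluoromethyl group. On the right of the arrow, O9 stands on N4, which now has a positive formal charge while O9 has a negative one. C8 and O6 remain joined in a ketone that carries the same methyl and trifluoromethyl groups.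

Setting the two sides against each other, N4-O9 forms, O9-O6 breaks and O9-C8 breaks. O9 is the atom shared by these three bonds. O6-C8 rises to a double bond.

The path can now be followed in numbers. What follows is electronic energy at B3LYP-D3(BJ)/def2-SVP in the gas phase, with each barrier counted from the complex of the two partners, wherever nothing else is named. By bond order is meant the Wiberg bond order in the IAO basis.

The atom to look at is O9, with its bonds to N4, O6 and C8: 24% of the way along the stretch of the path in which the bonds change, the electronic energy at B3LYP-D3(BJ)/def2-SVP in the gas phase lies 7.6 kcal/mol above the complex of the two partners; N4-O9 measures 2.02 Å (bond order 0.26), O9-O6 measures 1.73 Å (0.68), O9-C8 measures 1.38 Å (0.93).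

Where does the transition state lie? The transition state is reached at 43% of the stretch of the path in which the bonds change.

How high does the path climb there? The climb comes out as a barrier of 9.2 kcal/mol at B3LYP-D3(BJ)/def2-SVP in the gas phase, in electronic energy, above the complex of the two partners. Beside it stands a barrier of 18.2 kcal/mol at ωB97M-V/def2-TZVP//B3LYP-D3(BJ)/def2-SVP in the gas phase, in electronic energy, above the complex of the two partners.

How far have the three forming and breaking bonds come at that point? Early or late is judged here by the bond orders: on average the three forming and breaking bonds have come 34% of their way at the transition state (early under 40%, late over 60%), which makes it early; the place on the way, in per cent of the stretch, is a second measure.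

Do O9-O6 and O9-C8 change together or one after the other? Along the path O9-O6 changes before O9-C8. In terms of the stretch, O9-O6 reaches half of its change at 40% of the stretch of the path in which the bonds change, and O9-C8 reaches half of its change at 68% of that stretch. The path runs in one stage.

Back at O9, the bonds to N4, O6 and C8 are the ones to look at again: 74% of the way along the stretch of the path in which the bonds change, the electronic energy at B3LYP-D3(BJ)/def2-SVP in the gas phase lies 8.7 kcal/mol below the complex of the two partners; N4-O9 measures 1.44 Å (bond order 1.00), O9-O6 measures 2.23 Å (0.13), O9-C8 measures 1.70 Å (0.43).

At 74% of that stretch the path is not yet at its end: the energy there lies 29.4 kcal/mol above the minimum at the product end of the path. The calculation gives a reaction energy of -38.1 kcal/mol at B3LYP-D3(BJ)/def2-SVP in the gas phase, in electronic energy, between the minima at the two ends of the path.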